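`C[C:1]1=[CH:6][CH:5]=[CH:9]C1.C1COC([CH:4]=[O:2])O1`

Look at what sits on the atoms that will react. In the five-membered carbon ring, C1 carries a methyl group, and C1 and C9 are linked on one side by a ring methylene. On the other side they are linked through C6 and C5, which bear only hydrogen. In the second molecule, C4 is an aldehyde carbon with its oxygen O2, and C4 carries a five-membered ring holding two oxygens. You can see the whole step here: `C[C:1]1=[CH:6][CH:5]=[CH:9]C1.C1COC([CH:4]=[O:2])O1>>C[C@:1]12C[C@H:9]([CH:5]=[CH:6]1)[O:2][C@@H:4]2C1OCCO1`. Which bonds change? Two bonds form, C1-C4 and C9-O2. C6-C5 rises to a double bond, while C1-C6, C5-C9 and C4-O2 each drop to a single bond. The step drawn here, read from left to right, is a hetero-Diels-Alder reaction of a diene with a heterodienophile.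

What should you anticipate from the drawing alone? The forecaster reasoned that the aldehyde would be a poor partner for the ring. It pictured a strong, polarized carbonyl pi bond with nothing coordinating the oxygen. The ring on C4 was thought to help only a little. The methyl group on C1 was thought to enrich the diene and, probably mistakenly, to favour bond formation at that carbon; a methyl there usually makes the far end, C9, the more nucleophilic one. The forecaster concluded that the barrier should stand well above that of a simple carbon-carbon case. The forecaster argued that trading two pi bonds for two sigma bonds should pay. It expected a moderately downhill reaction because the carbonyl pi bond given up would be strong.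

So how high is the climb? The setting, unless another is named: electronic energy, ωB97M-V/def2-TZVP//B3LYP-D3(BJ)/def2-SVP, the gas phase, with a barrier measured from the separated molecules. The calculation finds a barrier of 13.5 kcal/mol above the separated molecules, in electronic energy at ωB97M-V/def2-TZVP//B3LYP-D3(BJ)/def2-SVP in the gas phase. The blind forecast of 27.0 kcal/mol for the barrier in electronic energy above the separated molecules at ωB97M-V/def2-TZVP//B3LYP-D3(BJ)/def2-SVP in the gas phase was 13.5 kcal/mol too high.

Now stay on the same saddle point and change the kind of energy. Zero-point energy comes next, with a barrier of 15.9 kcal/mol above the separated molecules, in electronic energy with zero-point energy at ωB97M-V/def2-TZVP//B3LYP-D3(BJ)/def2-SVP in the gas phase. Enthalpy brings you to a barrier of 14.8 kcal/mol above the separated molecules, in enthalpy at ωB97M-V/def2-TZVP//B3LYP-D3(BJ)/def2-SVP in the gas phase. Harmonic free energy then gives a barrier of 30.1 kcal/mol above the separated molecules, in free energy (harmonic, 1 atm) at ωB97M-V/def2-TZVP//B3LYP-D3(BJ)/def2-SVP in the gas phase.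

What does the treatment of low modes after Grimme do? It places each vibration's entropy between that of a harmonic oscillator and that of a free rotor, the softer vibrations closer to the rotor, and it leaves the other vibrational terms harmonic. With that treatment you arrive at a barrier of 30.3 kcal/mol above the separated molecules, in free energy (low modes after Grimme, 1 atm) at ωB97M-V/def2-TZVP//B3LYP-D3(BJ)/def2-SVP in the gas phase. The standard state is the remaining choice, and for harmonic modes it brings a barrier of 28.2 kcal/mol above the separated molecules, in free energy (harmonic, 1 M) at ωB97M-V/def2-TZVP//B3LYP-D3(BJ)/def2-SVP in the gas phase. For the low-mode treatment, the same choice gives a barrier of 28.4 kcal/mol above the separated molecules, in free energy (low modes after Grimme, 1 M) at ωB97M-V/def2-TZVP//B3LYP-D3(BJ)/def2-SVP in the gas phase.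

Where does the step lead? The step has a reaction energy of -16.2 kcal/mol between the separate, relaxed molecules of the two sides, in electronic energy at ωB97M-V/def2-TZVP//B3LYP-D3(BJ)/def2-SVP in the gas phase. The blind forecast of -18.0 kcal/mol for the reaction energy in electronic energy between the separate, relaxed molecules of the two sides at ωB97M-V/def2-TZVP//B3LYP-D3(BJ)/def2-SVP in the gas phase was 1.8 kcal/mol too low, which counts as a hit. The path shows a reaction energy of -10.8 kcal/mol between the minima at the two ends of the path, in electronic energy at ωB97M-V/def2-TZVP//B3LYP-D3(BJ)/def2-SVP in the gas phase. The same path carries a reaction energy of -6.7 kcal/mol between the minima at the two ends of the path, in electronic energy at B3LYP-D3(BJ)/def2-SVP in the gas phase.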